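A methyl group and a hydroxyl group stand at the ends of one carbon-nitrogen double bond, and two amino groups stand at the ends of another, in the step `C/[CH:1]=[N:2]\O.N/[N:4]=[CH:6]/N>>C[CH:1]1[N:2](O)[CH:6](N)[N:4]1N`. By its class are meant the steps of two public data sets, computed anew, that share its pattern of bonds formed, broken and changed in order between the same elements.

What are the two molecules? The oxime `C/[CH:1]=[N:2]\O` has its double bond between C1 and N2. C1 bears the methyl group and one hydrogen; N2 bears the hydroxyl group and no hydrogen. The other molecule, `N/[N:4]=[CH:6]/N`, has its double bond between C6 and N4. C6 bears an amino group and one hydrogen; N4 bears the other amino group and no hydrogen. Its chain runs from one amino nitrogen through N4 and C6 to the other amino nitrogen.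

Which bonds change? C1-N4 forms and N2-C6 forms: two new bonds, each joining the carbon of one double bond to the nitrogen of the other. C1-N2 drops to a single bond, and C6-N4 drops to a single bond.

Does anything leave or shift? No bond breaks, and every atom of both molecules stays in the product, each hydrogen on the atom that bore it.

What is new in the product? `C[CH:1]1[N:2](O)[CH:6](N)[N:4]1N` holds a saturated ring of four atoms, with carbon and nitrogen in turn. C1 stands between N2 and N4 and bears the methyl group and its hydrogen. C6 stands between the same two nitrogens and bears its amino group and its hydrogen, which gives it three nitrogen neighbours. N2 bears the hydroxyl group, N4 bears its amino group, and each ring nitrogen has three single bonds.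

On geometries from B3LYP-D3(BJ)/def2-SVP throughout: electronic energies in the gas phase, with barriers from the separated molecules.

50.5 kcal/mol at M06-2X/def2-TZVP, 48.9 kcal/mol at ωB97M-V/def2-TZVP: this step's barrier moves by -1.6 kcal/mol between the two. Over 31 steps of the class, computed alike, that change has a median of -1.2 kcal/mol; its middle eight tenths run from -1.6 kcal/mol to -0.9 kcal/mol: this step lies at the lower edge of that span. The barrier at M06-2X/def2-TZVP with the class's median added came within 0.4 kcal/mol of the barrier at ωB97M-V/def2-TZVP in eight of ten or more of these steps: allow for as much on a next step of the class. On this step itself 50.5 kcal/mol with the median added gives 49.3 kcal/mol, 0.4 kcal/mol from the 48.9 kcal/mol at ωB97M-V/def2-TZVP: within that allowance; taken as it is, the barrier at M06-2X/def2-TZVP misses that at ωB97M-V/def2-TZVP by 1.6 kcal/mol; this step is one of the 31 steps counted.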